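`C[C:2](C)=[S+:6][O-:9].C[C:3]#[C:7]c1cccc([N+](=O)[O-])c1`

The bonds to be made are C2-C7 and O9-C3, in `C[C:2](C)=[S+:6][O-:9].C[C:3]#[C:7]c1cccc([N+](=O)[O-])c1>>C[C:2]1(C)[S:6][O:9][C:3](C)=[C:7]1c1cccc([N+](=O)[O-])c1`. As drawn, from left to right, this step is a 1,3-dipolar cycloaddition of a sulfine (a thiocarbonyl oxide) to an alkyne. C2 carries two methyl groups and is doubly bonded to S6, which holds O9. C3 carries a methyl group, C7 carries the ring with the nitro group, and the two carbons are joined by a triple bond. No bond breaks as drawn. C2-S6 drops to a single bond, and C7-C3 is a double bond on the right-hand side.

Where do the structures behind the energies come from? The saddle point and the minima on both sides were optimised at B3LYP-D3(BJ)/def2-SVP, and at that saddle point the reacting atoms C2, S6, O9, C3 and C7 form a ring of five atoms. Every other level here is a single point on those geometries.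

What does the barrier of this step come to, and how far does the number differ from level to level? For all that follows, energies are given in electronic energy at B3LYP-D3(BJ)/def2-SVP in the gas phase, unless something else is named, and a barrier is counted from the separated molecules.

How high is the saddle point at the level of its own geometry? The calculation arrives at a barrier of 12.1 kcal/mol in electronic energy above the separated molecules at B3LYP-D3(BJ)/def2-SVP in the gas phase.

What do the single points make of that same structure? The one comes to a barrier of 15.5 kcal/mol in electronic energy above the separated molecules at M06-2X/6-31G(d)//B3LYP-D3(BJ)/def2-SVP in the gas phase. The remaining one stands at a barrier of 17.1 kcal/mol in electronic energy above the separated molecules at ωB97X-D/def2-SVP//B3LYP-D3(BJ)/def2-SVP in the gas phase.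

And what separates the two sides of the reaction? The level of the geometry has a -56.2 kcal/mol reaction energy in electronic energy between the separate, relaxed molecules of the two sides at B3LYP-D3(BJ)/def2-SVP in the gas phase. The first single point on those minima has a -61.1 kcal/mol reaction energy in electronic energy between the separate, relaxed molecules of the two sides at M06-2X/6-31G(d)//B3LYP-D3(BJ)/def2-SVP in the gas phase. The second has a -61.7 kcal/mol reaction energy in electronic energy between the separate, relaxed molecules of the two sides at ωB97X-D/def2-SVP//B3LYP-D3(BJ)/def2-SVP in the gas phase.

How far, then, does each single point stand from the level of the geometry in the barrier? Taking the levels in the order used above, going from B3LYP-D3(BJ)/def2-SVP to M06-2X/6-31G(d)//B3LYP-D3(BJ)/def2-SVP, in electronic energy in the gas phase, raises the barrier, counted from the separated molecules, by 3.4 kcal/mol. For the remaining level, going from B3LYP-D3(BJ)/def2-SVP to ωB97X-D/def2-SVP//B3LYP-D3(BJ)/def2-SVP, in electronic energy in the gas phase, raises the barrier, counted from the separated molecules, by 5.0 kcal/mol. Outside that comparison, ωB97M-V/def2-TZVP, which benchmarks usually find more accurate, gives this step a barrier of 22.5 kcal/mol and a reaction energy of -47.0 kcal/mol on the same geometries.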